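What could the forecaster see, and what not? It could see the structures, the bonds that change, the level and the medium, and it could see no number of the calculation. The reaction as drawn is `[C:1]([CH3:7])([O:6][C:2](N(c1c2c(ncc1)cc(cc2)Cl)CCN1CCN(CC1)c1c2ccc(cc2ncc1)Cl)=[O:8])(C)C>>[CH2:7]=[C:1](C)C.C1N(CCN(c2ccnc3cc(Cl)ccc32)C1)CCN([C:2]([OH:8])=[O:6])c1ccnc2cc(ccc12)Cl`

As drawn, the step is a loss of isobutene from a tert-butyl carbamate.

What can anyone read off these structures? C1 is the central carbon of the tert-butyl group, and C7 is one of its methyl carbons, with H7 bonded to C7. O6 links C1 to the carbonyl carbon C2, and O8 is the double-bonded oxygen on C2. The nitrogen on C2 carries a chloroquinoline ring and an ethyl chain to a piperazine, and that piperazine bears a second chloroquinoline ring. As drawn, O8-H7 forms, C1-O6 breaks and C7-H7 breaks. C2-O8 turns into a single bond, while O6-C2 turns into a double bond and C1-C7 rises to a double bond.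

The forecaster reasoned that the tertiary centre C1 would carry positive charge. It pictured a transition state like a tight ion pair. It argued that the nitrogen lone pair would donate into the carbonyl and bring the barrier somewhat below that of a tert-butyl ester. The forecaster thought that the chloroquinoline ring on that nitrogen would compete for the lone pair. It concluded that these effects would roughly cancel and leave a typical carbamate value. The forecaster assumed that charge separation would be costly in the gas phase. It judged that the free energy correction would lower the barrier slightly. The forecaster expected the proton H7 to be in flight between C7 and O8. It reasoned that O8 would be a strong base toward a cation-like methyl group and that the transfer would be fairly advanced. It expected C7-H7 to be stretched and O8-H7 to be partly formed at the transition state.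

How high, then, is the climb?

The neural network potential OrbMol v2 supplied the energies and geometries. The potential was trained to match ωB97M-V/def2-TZVPD. A small network trained on related steps at the potential's target DFT level corrected each electronic energy. The zero is the minimum at the start of the path, in gas-phase free energy (298 K, 1 atm, low modes treated after Grimme).

The calculation shows a 36.1 kcal/mol barrier. The blind guess of 37.0 kcal/mol for the barrier was 0.9 kcal/mol too high. A single starting conformer lies behind the barrier.

What separates reactant and products in energy? Next comes a 9.2 kcal/mol reaction energy between the path's two minima, with the products still together as one complex.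

Now the geometry, and a definition is needed for it. The bond orders are Wiberg's, by GFN2-xTB.

What has to be known about the heavy atoms? The bond to the tert-butyl group shows C1-O6 measuring 1.46 Å at the reactant end and C1-O6 at 2.18 Å at the saddle. The saddle point has a C1-O6 bond order of 0.20. Around the carbonyl carbon it has a C2-O8 bond order of 1.34 and an O6-C2 bond order of 1.44. In the alkene part stands a C1-C7 bond order of 1.36.

And what has to be known about H7? On the carbon side the saddle point has a C7-H7 bond order of 0.53. The optimised structures set C7-H7 at 1.09 Å at the start of the path beside C7-H7 at 1.26 Å in the transition state. The guess of 1.30 Å for C7-H7 proved 0.04 Å too long.

What of the oxygen side? Here the saddle point has an O8-H7 bond order of 0.29. The two structures to compare show O8-H7 measuring 0.98 Å at the end of the path and O8-H7 at 1.39 Å at the saddle. The forecast of 1.35 Å for O8-H7 turned out 0.04 Å too short. The correction enters the electronic energy only, and the thermal terms are the potential's own.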